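`[H]/N=[C:4](/C)[C:2](=C)[C:3](=C)[OH:8]`

Start with the groups on the reacting atoms. C3 carries the hydroxyl group, whose oxygen is O8, and a methylene end held by a double bond. C2 carries a second methylene end, also by a double bond. C4 carries a methyl group and a double bond to an imine nitrogen that bears one hydrogen. Here is the reaction as drawn: `[H]/N=[C:4](/C)[C:2](=C)[C:3](=C)[OH:8]>>[H]/N=[C:4](/C)[OH:8].C=[C:3]=[C:2]=C`.

A carbon-oxygen bond forms, a carbon-carbon bond breaks, a carbon-oxygen bond breaks and a carbon-carbon single bond becomes a double bond: this pattern the step shares with the other members of its class, steps that start from one molecule, all from two public data sets, all recomputed at one level. Of a structure only the changing bonds, and which of them have an atom in common, decide on membership; 10 non-hydrogen atoms is the largest member's size.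

What is this molecule? It is a diene, with C2 and C3 joined by a single bond, and C4 attached to C2 as its imine carbon. Which bonds change? C4-O8 forms, C2-C4 breaks, C3-O8 breaks, and C3-C2 rises to a double bond. What do the reacting atoms make at the saddle point? C4, C2, C3 and O8 form a ring of four atoms. And what comes out? Two molecules. O8, with its hydrogen, now stands on C4, which makes that molecule an imidic acid. C2 and C3 now bear only double bonds, one to each other and one each to a methylene end, and that chain of four carbons is butatriene.

The two barriers told here count from the minimum at the reactant end of the path; in this class one molecule passes through the saddle point; all at B3LYP-D3(BJ)/def2-SVP in the gas phase, the geometries and harmonic frequencies too. Vibrations keep half a quantum each even at absolute zero: the zero-point energy; its change on the way to the saddle point goes into the barrier. With zero-point energy the barrier of this step reads 89.6 kcal/mol, in electronic energy 93.8 kcal/mol: they differ by the correction, -4.2 kcal/mol. 325 steps counted for the class: a median correction of -3.1 kcal/mol, four in five between -4.3 kcal/mol and -2.0 kcal/mol; this step's correction lies inside that range. For a further step of the class: its electronic barrier less 3.1 kcal/mol, margin 1.2 kcal/mol: enough in at least four of five counted steps. The rule's answer for this step is 90.7 kcal/mol, the calculated barrier 89.6 kcal/mol; they part by 1.1 kcal/mol: inside the margin.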